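The forecaster's first thought on seeing the two structures was that this step would be a difficult one. The reaction as drawn is `N=[C:9]=[CH2:1].[H]/N=C(/N)[C:3](=O)[CH3:8]>>[H]/N=[C:9](/[CH2:1][C:3](=O)/C(N)=N\[H])[CH3:8]`. Partner A is `[H]/N=C(/N)[C:3]([CH3:8])=O`, which bears C3 and C8, and partner B is `[CH2:1]=[C:9]=N`, which bears C1 and C9. In partner A, C3 is the carbonyl carbon, joined to the methyl carbon C8 and to the carbon that bears the two nitrogens. In partner B, C1 is the methylene end of the chain and C9 is its central carbon, doubly bonded to C1 on one side and to nitrogen on the other. Reading across the arrow, C1-C3 forms, C8-C3 breaks, C8-C9 forms and C1-C9 drops to a single bond. The methyl carbon thus passes from C3 to C9. In the product, C3 still holds its oxygen and now sits between the methylene carbon C1 and the carbon with the two nitrogens, while C9 carries C1, C8 and its doubly bonded nitrogen.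

The forecaster pictured these four carbons as a ring at the transition state. It reasoned that such a ring would force poor overlap of the orbitals. It also reasoned that the methyl carbon would have no lone pair or pi system to help it across. The forecaster thought the carbonyl would be only modestly polarized by its neighbour. It judged that charge passing into the nitrogen-rich group would help only a little. The forecaster concluded that an uncatalysed shift of this kind would carry all of that in its barrier, and it settled on a figure. The forecaster expected C1-C3 and C8-C3 both to be stretched at the transition state, with C8 in flight between C3 and C9. It reasoned that the methylene end would attack the carbonyl carbon, the more accessible electrophile, so C1-C3 should be slightly shorter than C8-C3. The forecaster expected a central transition state.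

Start with the height of the climb. Unless something else is named, an energy here is an electronic energy at ωB97M-V/def2-TZVP on geometries from B3LYP-D3(BJ)/def2-SVP in the gas phase, and a barrier is counted from the complex of the two partners. Keeping the structures of the saddle point and of the minima on both sides as B3LYP-D3(BJ)/def2-SVP gave them, the barrier in electronic energy above the complex of the two partners in the gas phase is 62.7 kcal/mol at B3LYP-D3(BJ)/def2-SVP, 65.7 kcal/mol at M06-2X/def2-TZVP and 65.5 kcal/mol at ωB97M-V/def2-TZVP. The blind forecast of 58.0 kcal/mol for the barrier in electronic energy above the complex of the two partners at ωB97M-V/def2-TZVP//B3LYP-D3(BJ)/def2-SVP in the gas phase lies 7.5 kcal/mol under the calculated value. The step as a whole comes with a -26.1 kcal/mol reaction energy in electronic energy between the minima at the two ends of the path at ωB97M-V/def2-TZVP//B3LYP-D3(BJ)/def2-SVP in the gas phase.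

Each partner has to be bent out of its resting shape to reach the transition state. The electronic distortion energy of partner B at B3LYP-D3(BJ)/def2-SVP in the gas phase, 19.8 kcal/mol, is smaller than that of partner A, 62.4 kcal/mol. Between the two bent partners, the calculation has an electronic interaction energy of -27.2 kcal/mol between the two distorted partners at the transition state at B3LYP-D3(BJ)/def2-SVP in the gas phase.

Now the new bond on C3. The optimised structures have C1-C3 at 1.52 Å at the product end of the path and C1-C3 at 1.59 Å at the transition state. The forecast of 1.95 Å for C1-C3 is 0.36 Å longer than the calculated value.

The methyl carbon's old bond to C3 comes next. Along the computed path there is C8-C3 at 1.51 Å at the reactant end of the path and C8-C3 at 1.89 Å at the transition state. The forecast of 2.00 Å for C8-C3 is 0.11 Å longer than the calculated value and counts as a hit.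

Around the methyl carbon itself, C8-C3 at the transition state, 1.89 Å, is shorter than C8-C9, 2.30 Å. The finished bond to C9 appears as C8-C9 at 1.51 Å at the product end of the path.

The look of the transition state comes last. The bond orders are of Wiberg's kind, in the IAO basis and the charges are IAO charges, at B3LYP-D3(BJ)/def2-SVP. C1-C3 stands at 86% of its change in bond order at the transition state, while C8-C3 stands at 43% of its change in bond order. C8-C9 stands at 21% of its change in bond order. Along the path C1-C3 changes before C8-C9. The old double bond between the two carbons of partner B stands at a bond order of 1.12 for C1-C9 at the transition state. The path runs in one stage. The three forming and breaking bonds have made 50% of their change in bond order on average at the transition state. The blind forecast that the transition state would be central holds: this is a central transition state.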